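`CO[B:3](OC)[CH2:9][CH:4]=[CH2:8].C=C[CH:6]=[O:7]`

As drawn, two methoxy groups sit on B3 and a vinyl group sits on the aldehyde carbon C6: `CO[B:3](OC)[CH2:9][CH:4]=[CH2:8].C=C[CH:6]=[O:7]>>C=C[C@@H:6]([CH2:8][CH:4]=[CH2:9])[O:7][B:3](OC)OC`. The step drawn here, read from left to right, is an allylboration of an aldehyde. In the boron partner, dimethyl allylboronate `[CH2:8]=[CH:4][CH2:9][B:3](OC)OC`, B3 carries three substituents: the two methoxy groups, each bound through its oxygen atom, and the methylene carbon C9. C9 is bonded to the methine carbon C4, and C4 is joined by a double bond to the terminal methylene carbon C8. In the aldehyde, acrolein `C=C[CH:6]=[O:7]`, C6 bears one hydrogen, the vinyl group and a double bond to O7. The two carbons of the vinyl group carry no label and stay as drawn on both sides of the arrow. Two bonds form in this step: C8-C6 joins the terminal carbon of the allyl chain to the aldehyde carbon, and B3-O7 joins boron to the carbonyl oxygen. One bond breaks: C9-B3 is lost. Three further bonds change order: C4-C9 rises to a double bond, C8-C4 drops to a single bond, and O7-C6 drops to a single bond. At the saddle point the reacting atoms form a ring of six atoms, running B3, O7, C6, C8, C4, C9, and the shape of that ring is a chair. In the product `[CH2:9]=[CH:4][CH2:8][C@H:6](C=C)[O:7][B:3](OC)OC`, C6 is a stereocentre bearing hydrogen, the vinyl group, O7 and C8, B3 bears three oxygen atoms, and C9 is a terminal methylene carbon. Gas phase, electronic energies, barriers from the complex of the two partners; the geometries come from B3LYP-D3(BJ)/def2-SVP. From the separated molecules this step's barrier at B3LYP-D3(BJ)/def2-SVP reads -0.5 kcal/mol: the minus sign means that the saddle point lies below them; they first bind to a complex 9.2 kcal/mol below them, and from that complex the barriers here are counted. One caution: in a basis of this size each partner borrows the other's basis functions once the two are close, which lowers the complex and the transition state by a few kcal/mol against the separated molecules (basis-set superposition). From B3LYP-D3(BJ)/def2-SVP to ωB97M-V/def2-TZVP this step's barrier goes from 8.7 kcal/mol to 12.8 kcal/mol: by +4.1 kcal/mol. Its class, 112 steps computed alike, has a median of +3.5 kcal/mol for that change, with eight of ten from +2.6 kcal/mol to +4.8 kcal/mol: this step lies inside that span. A next step of this class computed alike: its barrier at B3LYP-D3(BJ)/def2-SVP plus the class's median, give or take 1.3 kcal/mol, is what to expect at ωB97M-V/def2-TZVP: it held in eight of ten or more of these steps. This step's own sum, 12.2 kcal/mol, misses its barrier at ωB97M-V/def2-TZVP by 0.6 kcal/mol: within the allowance; without the median added the miss is 4.1 kcal/mol; this step is itself among the 112 steps counted.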